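Let me take the drawing as it stands: `n1(-c2n[c:4]([Cl:8])nc(Cl)n2)c(C)cc(n1)C.c1c[n-:5]cc1>>n1n(-c2n[c:4](nc(Cl)n2)-[n:5]2cccc2)c(cc1C)C.[Cl-:8]`. The forecaster judged the ring of the substrate strongly electron-poor at first sight. The change drawn is an attack of an anionic nucleophile at an aromatic carbon that carries a halogen.

I read the labels next. C4 bears Cl8 in a six-membered ring with three ring nitrogens. A second chlorine stands on another ring carbon. The third ring carbon carries a five-membered ring with two methyl groups, joined through a nitrogen. The pyrrolide is a five-membered ring, and N5 is its charged atom. So C4-N5 forms and C4-Cl8 breaks. I commit to that reading.

Now the forecaster's reasoning. The forecaster reasoned that the three ring nitrogens would make C4 very electrophilic. It expected the remaining chlorine to help the attack further. The forecaster argued that the pyrrolide would be a much stronger base than chloride. The forecaster concluded that a clearly exothermic step would have an early transition state. N5 should lie well outside its final bonding distance there. The forecaster expected C4-Cl8 to be only modestly stretched there. For the barrier, the forecaster thought the electronic cost would be small. It reasoned that the climb would give up some electrostatic binding between the partners. It also expected the pyrrolide to need to reorient toward C4.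

I turn to the calculation. The coordinates and energies were computed with the neural network potential OrbMol v2. Counting starts at the complex of the two partners, with gas-phase free energy (Grimme's treatment of low modes, at 298 K and 1 atm).

I take the height of the climb first. The calculation arrives at a 3.4 kcal/mol barrier. The blind forecast of 6.0 kcal/mol for the barrier lies 2.6 kcal/mol over the calculated value. Beside the climb stands a reaction energy of -38.2 kcal/mol, between the path's two minima, with the products together as one complex. Only one starting conformer and arrangement of the partners was followed.

Next I want the bonds. GFN2-xTB gave charges and Wiberg bond orders. I ask how far each bond has changed at the saddle point. There I find a C4-N5 bond order of 0.27 at the transition state and a C4-Cl8 bond order of 0.97.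

Now the distances, one bond at a time. For the forming bond I set two pictures side by side: a C4-N5 distance of 1.39 Å at the product end and a C4-N5 distance of 2.31 Å at the saddle. The guess of 1.98 Å for C4-N5 is 0.33 Å shorter than the calculated value. The breaking bond gets the same treatment: a C4-Cl8 distance of 1.73 Å at the reactant end of the path and a C4-Cl8 distance of 1.73 Å at the saddle point. The forecast of 1.90 Å for C4-Cl8 is 0.17 Å longer than the calculated value. The potential stands in for ωB97M-V with def2-TZVPD. To agree with DFT on steps of this kind, the energy of the saddle point was lowered by three tenths of a kcal/mol.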